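Begin with what sits where. The ring molecule is `O=C1CC[N+:1](=[CH2:6])[N-:4]1`, a five-membered ring that holds a carbonyl group. N1 carries the positive formal charge and a double bond to the methylene carbon C6. N4 sits beside it in the ring, carries the negative formal charge, and is bonded to the carbonyl carbon. The two ends open to new bonds are C6 and N4. The other molecule is `c1ccc([C:9]#[CH:5])nc1`, a terminal alkyne: C5 carries only hydrogen, and C9 carries the pyridyl ring, attached through the ring carbon next to the ring nitrogen.

Two alkyne carbons, two ends on the ring molecule: two ways to pair them. The substituted carbon at nitrogen path is drawn as `O=C1CC[N+:1](=[CH2:6])[N-:4]1.c1ccc([C:9]#[CH:5])nc1>>O=C1CC[N:1]2[CH2:6][CH:5]=[C:9](c3ccccn3)[N:4]12`. Here C6-C5 forms and N4-C9 forms, and the pyridyl-bearing C9 ends up on N4, next to the carbonyl. The substituted carbon at carbon path swaps the pairing, and its product is `O=C1CC[N:1]2[CH2:6][C:9](c3ccccn3)=[CH:5][N:4]12`. Here C6-C9 forms and N4-C5 forms, and the terminal C5 ends up on N4. On both paths C6-N1 drops to a single bond and C5-C9 drops from a triple to a double bond.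

From the structures alone, the forecaster reasoned that N4 would carry most of the nucleophilic character. It reasoned that the pyridyl ring would polarise the triple bond and make C5 the electrophilic end. The forecaster argued that N4 attacking C5 would suit the polarity of both partners. It thought that the pyridyl ring would stabilise the partial charge left on C9 at the saddle point. The forecaster judged that the other pairing would be mismatched. It reasoned that placing N4 on C9 would also weigh against that path. The forecaster expected that the substituted carbon at carbon path would have the lower barrier, and it guessed the size of the gap as well.

Unless the sentence names something else, read every energy as electronic energy at ωB97M-V/def2-TZVP on geometries from B3LYP-D3(BJ)/def2-SVP in the gas phase and every barrier as measured from the separated molecules. Now the order of the two barriers. The blind forecast that the substituted carbon at carbon path would have the lower barrier holds: the barrier in electronic energy above the separated molecules at ωB97M-V/def2-TZVP//B3LYP-D3(BJ)/def2-SVP in the gas phase on the substituted carbon at carbon path, 6.5 kcal/mol, is lower than that on the substituted carbon at nitrogen path, 7.8 kcal/mol. As for the size of the gap, the blind forecast of 3.0 kcal/mol for the gap by which the substituted carbon at carbon path would lie below the other, both barriers taken in electronic energy above the separated molecules at ωB97M-V/def2-TZVP//B3LYP-D3(BJ)/def2-SVP in the gas phase, came out 1.7 kcal/mol too large, which counts as a hit.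

On to the saddle points, one path at a time. The charges are IAO charges and the bond orders are of Wiberg's kind, in the IAO basis, at B3LYP-D3(BJ)/def2-SVP. The optimised saddle point for the pairing of C6 with C5 has lengths of 2.07 Å for C6-C5 and 2.58 Å for N4-C9 at the transition state of the substituted carbon at nitrogen path. At the transition state of the substituted carbon at nitrogen path, C6-C5 is further along than N4-C9. The alkyne carbons there show a charge of -0.23 e on C5 at the transition state of the substituted carbon at nitrogen path and a charge of 0.00 e on C9.

The other pairing comes with lengths of 2.22 Å for C6-C9 and 2.22 Å for N4-C5 at the transition state of the substituted carbon at carbon path. Its alkyne carbons carry a charge of -0.11 e on C9 and a charge of -0.16 e on C5. The transition state is early in both paths. For the ends of the ring molecule, the two paths are about the same in the charge on C6 and the charge on N4, all at the transition state.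

Beyond the saddle points lie the two products. The reaction energy in electronic energy between the separate, relaxed molecules of the two sides at ωB97M-V/def2-TZVP//B3LYP-D3(BJ)/def2-SVP in the gas phase on the substituted carbon at nitrogen path, -60.1 kcal/mol, is higher than that on the substituted carbon at carbon path, -63.4 kcal/mol.

Now the verdict on the two barriers. The barrier in electronic energy above the separated molecules at ωB97M-V/def2-TZVP//B3LYP-D3(BJ)/def2-SVP in the gas phase of the substituted carbon at carbon path lies 1.3 kcal/mol below that of the substituted carbon at nitrogen path. The substituted carbon at carbon path is favoured over the substituted carbon at nitrogen path, of the paths computed, and that verdict belongs to ωB97M-V/def2-TZVP; only part of the levels tried name the same path.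

Last, the level that gave the geometries. One path has a barrier on the substituted carbon at nitrogen path of 1.0 kcal/mol in electronic energy above the separated molecules at B3LYP-D3(BJ)/def2-SVP in the gas phase. The other comes to a barrier on the substituted carbon at carbon path of 2.0 kcal/mol in electronic energy above the separated molecules at B3LYP-D3(BJ)/def2-SVP in the gas phase.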